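On seeing `COC(=O)[c:3]1c(=O)o[cH:2][cH:9][cH:8]1.O=C(C(F)(F)F)[CH:4]=[CH2:6]>>COC(=O)[C@@:3]12C(=O)O[C@@H:2]([CH:9]=[CH:8]1)[CH2:6][C@H:4]2C(=O)C(F)(F)F`, the forecaster thought that both molecules were poor in electrons.

As drawn, from left to right, this step is a Diels-Alder reaction of a 2-pyrone with an alkene.

Partner A is `COC(=O)[c:3]1[cH:8][cH:9][cH:2]oc1=O`, which bears C2, C3, C8 and C9, and partner B is `[CH2:6]=[CH:4]C(=O)C(F)(F)F`, which bears C4 and C6. C3 carries the ester group, C4 carries the trifluoroacetyl group, C2 is bonded to the ring oxygen, and C6 is the methylene end of the alkene. Two bonds form, C3-C4 and C2-C6. C8-C9 rises to a double bond, while C3-C8, C9-C2 and C4-C6 each drop to a single bond.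

How hard should this pairing be? The forecaster reasoned that two electron-poor molecules would lack any strong donor-acceptor drive. It expected a barrier above that of a polarized pairing. Bending the pyrone ring out of its plane should add to the cost.

Which new bond should be the shorter one at the saddle point? The forecaster judged that C2-C6 would be the more advanced bond. It reasoned that this pair of carbons would be the most open of the two. C6 should be the most electrophilic site of partner B, and the forecaster mistakenly held that C2 should gain electron density through the ring oxygen, whose donation into the diene in fact enriches C9 and C3.

What of the other bond? The forecaster expected C3-C4 to trail. It argued that both of these carbons carried a carbonyl group. The ester-bearing C3 would also have to pyramidalize into a quaternary center.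

Where on the path should the saddle point stand? The forecaster concluded that the transition state would be central. It reasoned that one bond would be well developed while the other would stay distant. The pyrone ring should be only partly deformed at that point.

The calculation now takes over. It locates a saddle point with a single imaginary frequency of 505i cm-1, and the path runs in one stage.

How high is the climb? What follows is electronic energy at ωB97M-V/def2-TZVP on geometries from B3LYP-D3(BJ)/def2-SVP in the gas phase wherever nothing else is named, with each barrier counted from the complex of the two partners. Keeping the structures of the saddle point and of the minima on both sides as B3LYP-D3(BJ)/def2-SVP gave them, the barrier in electronic energy above the complex of the two partners in the gas phase is 17.5 kcal/mol at B3LYP-D3(BJ)/def2-SVP, 19.9 kcal/mol at B3LYP-D3(BJ)/def2-TZVP, 14.4 kcal/mol at PBE0-D3(BJ)/def2-SVP, 20.2 kcal/mol at ωB97X-D/def2-SVP and 21.4 kcal/mol at ωB97M-V/def2-TZVP. The blind forecast of 20.0 kcal/mol for the barrier in electronic energy above the complex of the two partners at ωB97M-V/def2-TZVP//B3LYP-D3(BJ)/def2-SVP in the gas phase was 1.4 kcal/mol too low, which counts as a hit.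

What does a surrounding medium do to the climb? Going from the gas phase to the SMD (solvation model based on density) continuum model of toluene at B3LYP-D3(BJ)/def2-SVP, in electronic energy, moves the barrier, counted from the separated molecules, by 0.1 kcal/mol, which counts as about the same. Going from the gas phase to the SMD (solvation model based on density) continuum model of acetonitrile at B3LYP-D3(BJ)/def2-SVP, in electronic energy, moves the barrier, counted from the separated molecules, by 0.8 kcal/mol, which counts as about the same.

And the step as a whole? The two ends of the path are set apart by a -21.3 kcal/mol reaction energy in electronic energy between the minima at the two ends of the path at ωB97M-V/def2-TZVP//B3LYP-D3(BJ)/def2-SVP in the gas phase.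

Now the geometry, starting at the ester-bearing carbon. The optimised saddle point has a C3-C4 distance of 2.64 Å at the transition state, set beside a C3-C4 distance of 1.59 Å at the product end of the path. The blind forecast of 2.55 Å for C3-C4 at the transition state was 0.09 Å too short, which counts as a hit.

At the ring carbon next to the oxygen, the structure shows a C2-C6 distance of 1.94 Å, set beside a C2-C6 distance of 1.54 Å at the product end of the path. The blind forecast of 2.15 Å for C2-C6 at the transition state was 0.21 Å too long.

What does it cost to bring the two molecules into that shape? 20.3 kcal/mol of electronic energy to distort partner A into its transition-state shape at B3LYP-D3(BJ)/def2-SVP in the gas phase is the price on one side, and the comparison of the two reads plainly in the next line. The electronic distortion energy of partner B at B3LYP-D3(BJ)/def2-SVP in the gas phase, 12.0 kcal/mol, is smaller than that of partner A, 20.3 kcal/mol. Opposite these costs stands an electronic interaction energy of -25.2 kcal/mol between the two distorted partners at the transition state at B3LYP-D3(BJ)/def2-SVP in the gas phase.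

Charges and bond orders come next. Bond orders are Wiberg bond orders in the IAO basis and charges are IAO charges, at B3LYP-D3(BJ)/def2-SVP.

How much charge passes between the two molecules? Partner A has given up 0.08 e of charge at the transition state, and partner B has taken up 0.08 e of charge at the transition state.

What has happened to the bonds of the ring and of the alkene? Within the ring, the saddle point carries a bond order of 1.45 for C8-C9 at the transition state, a bond order of 1.40 for C3-C8 and a bond order of 1.28 for C9-C2. The alkene of the other molecule has a bond order of 1.38 for C4-C6.

How far have the two forming bonds come? The bond order of C3-C4 at the transition state, 0.19, is smaller than that of C2-C6, 0.51. C3-C4 has covered 21% of the way to its product bond order at the transition state, and C2-C6 has covered 52% of the way to its product bond order. C2-C6 is further along than C3-C4 at the transition state, and along the path C2-C6 changes before C3-C4. The motion across the barrier tells the same two bonds apart: C2-C6 makes up 91% of the stretching of the two forming bonds in the imaginary mode, and C3-C4 makes up 9% of the stretching of the two forming bonds in the imaginary mode. For the pair as a whole the calculation gives a synchronicity of 0.58 at the transition state. On average the two forming bonds stand at 37% of their change in bond order at the transition state. The blind forecast that the transition state would be central does not hold: this is an early transition state.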